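The groups on and next to the reacting atoms can be read from the drawn reaction, `O=C1CC[N+:4](=[CH2:6])[N-:8]1.CC(=O)N[CH:5]=[CH2:2]>>CC(=O)N[C@@H:5]1[CH2:6][N:4]2CCC(=O)[N:8]2[CH2:2]1`. As drawn, from left to right, this step is a 1,3-dipolar cycloaddition of an azomethine imine to an alkene. The azomethine imine is a five-membered ring of a carbonyl carbon, two methylene carbons, N4 and N8. N4 carries the positive formal charge and a double bond to the exocyclic methylene carbon C6, and N8 carries the negative formal charge and is bonded to the carbonyl carbon. In the alkene, C2 is a methylene end, and C5 carries one hydrogen and the nitrogen of an acetamido group. That nitrogen bears one hydrogen and an acetyl group. Two bonds form: C6-C5 joins the exocyclic methylene carbon to the acetamido-bearing carbon, and N8-C2 joins the negatively charged nitrogen to the methylene end of the alkene. C6-N4 drops to a single bond, and C5-C2 drops to a single bond. The product carries no formal charges. It has two five-membered rings that share N4 and N8, and the new ring consists of C5, C6, N4, N8 and C2. C5 is a stereocentre in the product. All barriers rest on electronic energies from B3LYP-D3(BJ)/def2-SVP; nothing was optimised in a solvent model: the gas-phase geometries are kept, and the energy in such a model is computed on them as they are; barriers are heights above the separated molecules. The barrier of this step is 7.6 kcal/mol in the gas phase, 13.3 kcal/mol in a conductor-like polarizable continuum model of acetonitrile, and the shift is +5.7 kcal/mol. Among the steps counted for the class, 221 in all, the shifts centre on a median of +3.0 kcal/mol, with eight of ten inside +1.4 kcal/mol to +5.1 kcal/mol; this step, itself counted, lies above that span. When a further step of the class is taken up, to get the barrier in the conductor-like model of acetonitrile, add 3.0 kcal/mol to the one in the gas phase, plus or minus 2.1 kcal/mol (so far does the span reach from its median); the margin is on the shift alone, not on how true the continuum model is; the margin of this class is larger than half of its median shift (2.1 kcal/mol against 3.0 kcal/mol): in eight of ten counted steps the barrier shifts the same way, by +1.4 kcal/mol at one end and +5.1 kcal/mol at the other. This step's barrier by the rule is 7.6 kcal/mol plus 3.0 kcal/mol, which is 10.6 kcal/mol, while the conductor-like model of acetonitrile gives 13.3 kcal/mol; the two lie 2.7 kcal/mol apart, outside the margin; without the 3.0 kcal/mol of the rule the gap is 5.7 kcal/mol.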